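In `COC(=O)CC[C:3]#[CH:1].C1CO[BH:8]O1>>COC(=O)CC[C:3](=[CH2:1])[B:8]1OCCO1`, the bonds to be made are C3-B8 and C1-H8, and the bond to be broken is B8-H8. The step drawn here, read from left to right, is a hydroboration of an alkyne by a free monomeric borane, boron and hydrogen adding to one side over four centres.

What does the alkyne carry? `[CH:1]#[C:3]CCC(=O)OC` is a terminal alkyne and a methyl ester: C1 bears one hydrogen, and C3 bears a chain of two methylene groups that ends at the ester carbonyl carbon.

What surrounds the boron? `[BH:8]1OCCO1` is a five-membered ring of boron, two oxygens and two methylene carbons. B8 stands in that ring between the two oxygens and bears H8 as its third substituent.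

What is new in the product? In `[CH2:1]=[C:3](CCC(=O)OC)[B:8]1OCCO1`, C3-C1, a triple bond in the alkyne, is a double bond. C1 is now a terminal methylene carbon bearing two hydrogens, the former H8 among them. C3 bears the boron ring, the ester chain and the double bond to C1, and B8 bears C3 in place of H8.

Both barriers are electronic energies in the gas phase, counted from the separated molecules, on geometries from B3LYP-D3(BJ)/def2-SVP. +7.6 kcal/mol: by so much this step's barrier moves from B3LYP-D3(BJ)/def2-SVP, 28.2 kcal/mol, to B3LYP-D3(BJ)/def2-TZVP, 35.8 kcal/mol. The moves of 126 steps computed alike in its class have the median +4.9 kcal/mol; eight of ten of those steps lie between +3.5 kcal/mol and +6.2 kcal/mol: this step lies over the upper end of that span. For a next step computed alike, put the B3LYP-D3(BJ)/def2-TZVP barrier at the B3LYP-D3(BJ)/def2-SVP barrier plus the class's median, allowance 1.4 kcal/mol: the sum lay that near in eight of ten or more of the steps counted. By themselves this step's two barriers differ by 7.6 kcal/mol; with the median added the sum reads 33.1 kcal/mol and misses by 2.7 kcal/mol: outside the allowance. This step does not belong to the 126 steps counted.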